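Which bonds change in `C/[N:6]=[CH:8]/C(O)O.C[CH:5]=O>>C[N:6]([C:5](C)=O)[CH2:8]C(O)O`, and what margin do I keep on the barrier of a further step like it?

C8-H5 and N6-C5 have to be made, C5-H5 has to be broken, and C8-N6 drops to a single bond. This step is classed by the bonds that change in it: a carbon-hydrogen bond forms, a carbon-nitrogen bond forms, a carbon-hydrogen bond breaks and a carbon-nitrogen double bond becomes a single bond; the other members are steps that start from two molecules, taken from a public data set and computed anew, that share this pattern. In the steps of one class the same bonds change and the same ones share an atom; the members have at most 9 non-hydrogen atoms.

Take the two molecules in turn. One molecule, `C/[N:6]=[CH:8]/C(O)O`, is an imine. Its nitrogen N6 carries a methyl group and is double-bonded to C8. C8 carries one hydrogen and a carbon with two hydroxyl groups. The other molecule, `C[CH:5]=O`, is acetaldehyde. Its carbonyl carbon C5 carries a methyl group, a double-bonded oxygen and the hydrogen H5. H5 is the atom that passes between the two molecules: C5 gives it up and C8 receives it, while N6 takes up C5. At the saddle point the reacting atoms C5, H5, C8 and N6 form a ring of four atoms. The product, `C[C:5](=O)[N:6](C)[CH2:8]C(O)O`, is an amide whose new bonds are N6-C5 and C8-H5: N6 now bears three carbons, namely the methyl carbon, C5 and C8; C5 is the carbonyl carbon of an acetyl group on that nitrogen; and C8 is a methylene carbon between N6 and the carbon with the two hydroxyl groups.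

In this class two molecules meet at the saddle point; its barriers here are measured from the separated molecules, at B3LYP-D3(BJ)/def2-SVP, on that level's own geometries and harmonic frequencies, each gas ideal at 1 atm, 298.15 K. A free energy of activation holds more than the electronic barrier: the changes in zero-point energy and thermal enthalpy, and the entropy change times minus the temperature. This step has an electronic barrier of 44.2 kcal/mol; in free energy it stands at 57.8 kcal/mol: a correction of +13.6 kcal/mol. Two molecules become one unit at the saddle point, so free motion turns into vibration: the entropy term alone comes to +14.2 kcal/mol. Over 31 counted steps of the class: a median correction of +11.3 kcal/mol, +10.3 kcal/mol to +13.1 kcal/mol for four in five; this step's correction lies over that range. With only the electronic barrier of a further step in hand: add 11.3 kcal/mol, keep 1.8 kcal/mol as margin; at least four of five counted steps lay inside. Here: 55.5 kcal/mol by the sum, 57.8 kcal/mol by the calculation: 2.3 kcal/mol apart, outside the margin.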